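The question is how high the barrier of the step `C/[N:6]=[N+:4](\C)[N-:2]C(=O)C(F)(F)F.CO[C:3](C)=[CH2:5]>>CO[C@@:3]1(C)[N:2](C(=O)C(F)(F)F)[N:4](C)[N:6](C)[CH2:5]1` stands and what its transition state looks like.

The forecaster could see the structures, the bonds that change, the level and the medium, and it could see no number of the calculation. The step drawn here, read from left to right, is a 1,3-dipolar cycloaddition of an azimine to an alkene. Partner A is `C/[N:6]=[N+:4](\C)[N-:2]C(=O)C(F)(F)F`, which bears N2, N4 and N6, and partner B is `[CH2:5]=[C:3](C)OC`, which bears C3 and C5. On the left, N2 carries the trifluoroacetyl group and a formal negative charge. N4 carries a methyl group and a formal positive charge, and N6 carries a methyl group and is drawn double-bonded to N4. C3 carries the methoxy group and a methyl group, and it is drawn double-bonded to the methylene end C5. On the right, N6-C5 and N2-C3 have formed, so two new bonds close a five-membered ring of N2, N4, N6, C5 and C3. N6-N4 drops to a single bond, and C5-C3 drops to a single bond.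

The forecaster reasoned that the trifluoroacetyl group would delocalize the negative charge at N2 and leave that terminus the less nucleophilic one, a ranking that is probably mistaken, as N2 is likely still the nucleophilic end and N6 the electrophilic one. Going by its own ranking, it thought N6 would offer the more available lone pair. The methoxy group should push electron density onto C5. C3 should be left able to carry positive charge with help from the methoxy oxygen and the methyl group. The forecaster mistakenly concluded that these polarities would match, though as it had assigned them they would pair two nucleophilic ends, N6 and C5. The forecaster expected N6-C5 to be clearly more advanced than N2-C3 at the transition state. The forecaster reasoned that N2-C3 would close late, once C3 had acquired positive character and N2 could capture it. It expected a markedly asynchronous geometry with a clear difference between the two distances. The forecaster pictured little bond formation on one side and partial formation on the other, and it concluded that the transition state would lie early. The forecaster argued that charge transfer from partner B to partner A would keep the electronic barrier down. It reasoned that the cost of uniting two molecules would then add to that barrier in free energy.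

The optimised saddle point has N6-C5 measuring 1.96 Å at the transition state. The forecast of 2.10 Å for N6-C5 was 0.14 Å too long, which counts as a hit. The other new bond comes out with N2-C3 measuring 2.47 Å. The forecast of 2.65 Å for N2-C3 was 0.18 Å too long. The closed ring has N6-C5 measuring 1.45 Å at the product end of the path and N2-C3 measuring 1.50 Å.

The bond orders are of Wiberg's kind, in the IAO basis and the charges are IAO charges, at B3LYP-D3(BJ)/def2-SVP. How far have the two new bonds come at the saddle point? The structure shows a bond order of 0.49 for N6-C5 at the transition state and a bond order of 0.20 for N2-C3. Bonds already present in the partners carry a bond order of 1.29 for N6-N4, a bond order of 1.37 for C5-C3 and a bond order of 1.13 for N4-N2. In terms of progress, N6-C5 has made 49% of its change in bond order, and N2-C3 has made 22% of its change in bond order. The two forming bonds have made 36% of their change in bond order on average. The blind forecast that the transition state would be early holds: the saddle point is early. The same structure has a synchronicity of 0.62 at the transition state. Along the path N6-C5 changes before N2-C3, and the path has a single stage.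

Between the partners, partner B has given up 0.24 e of charge at the transition state, and partner A has taken up 0.24 e of charge at the transition state. On the frontier orbitals, the gap from the HOMO of partner A to the LUMO of partner B at B3LYP-D3(BJ)/def2-SVP, 7.8 eV, is larger than the gap from the HOMO of partner B to the LUMO of partner A at B3LYP-D3(BJ)/def2-SVP, 3.7 eV.

What remains is the energy. As to the convention, the level is B3LYP-D3(BJ)/def2-TZVP//B3LYP-D3(BJ)/def2-SVP in the gas phase and the energies are given in free energy (harmonic, 1 M), unless something else is named; a barrier is counted from the separated molecules. For the saddle point split into its two partners, the 15.8 kcal/mol of electronic energy to distort partner A, the 13.7 kcal/mol of electronic energy to distort partner B and the electronic interaction energy of -25.4 kcal/mol between them add up to the barrier of 4.1 kcal/mol in electronic energy above the separated molecules at B3LYP-D3(BJ)/def2-SVP in the gas phase. The step as a whole has a reaction energy of -12.5 kcal/mol in free energy (harmonic, 1 M) between the separate, relaxed molecules of the two sides at B3LYP-D3(BJ)/def2-TZVP//B3LYP-D3(BJ)/def2-SVP in the gas phase. For the barrier itself, the barrier in free energy (harmonic, 1 M) above the separated molecules in the gas phase, always with the saddle point and the minima on both sides as optimised at B3LYP-D3(BJ)/def2-SVP, comes to 17.6 kcal/mol at B3LYP-D3(BJ)/def2-SVP, 27.4 kcal/mol at M06-2X/def2-TZVP, 17.5 kcal/mol at PBE0-D3(BJ)/def2-SVP, 24.2 kcal/mol at ωB97X-D/6-311+G(d,p) and 25.1 kcal/mol at B3LYP-D3(BJ)/def2-TZVP. The blind forecast of 22.0 kcal/mol for the barrier in free energy (harmonic, 1 M) above the separated molecules at B3LYP-D3(BJ)/def2-TZVP//B3LYP-D3(BJ)/def2-SVP in the gas phase was 3.1 kcal/mol too low. For steps of this kind the more reliable ωB97M-V/def2-TZVP puts the reaction energy about 12 kcal/mol lower than B3LYP-D3(BJ)/def2-TZVP does, which would make it about -24 kcal/mol in free energy for this step.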